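The trifluoromethyl member: `C/[C:7](C1OCCO1)=[S+:3]\[O-:6].FC(F)(F)[CH:9]=[CH2:8]>>C[C@@:7]1(C2OCCO2)[S:3][O:6][CH2:8][C@@H:9]1C(F)(F)F`

The formyl member: `C/[C:7](C1OCCO1)=[S+:3]\[O-:6].O=C[CH:9]=[CH2:8]>>C[C@@:7]1(C2OCCO2)[S:3][O:6][CH2:8][C@@H:9]1C=O`

As drawn, from left to right, either reaction is a 1,3-dipolar cycloaddition of a sulfine (a thiocarbonyl oxide) to an alkene.

Both reactions start from the same sulfine. Its middle atom is S3, double-bonded to C7 and single-bonded to O6, with a formal plus charge on S3 and a formal minus charge on O6. C7 carries a methyl group and a five-membered ring of three carbons and two oxygens, attached through the ring carbon that lies between the two oxygens. Neither of these two groups takes part in the bond changes. The partner in each case is an alkene with one substituent: C8 is a bare methylene end, and C9 is a carbon with one hydrogen and that substituent.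

Two bonds form in both reactions: C7-C9 and O6-C8. The double bond C7-S3 drops to a single bond, and the double bond C9-C8 drops to a single bond. No atom leaves either molecule.

The one change is the substituent on C9: the trifluoromethyl member has a trifluoromethyl group there, the formyl member a formyl group. In each member, that group stands directly on C9, an atom that gains a bond.

The products are neutral five-membered rings of one sulfur, one oxygen and three carbons, running C7, S3, O6, C8, C9 and back to C7. In them, C7 keeps its methyl group and its oxygen-containing ring, C8 is a methylene group bonded to O6, and C9 keeps its hydrogen and its substituent.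

A barrier means, for both members, the height above the separated molecules; every barrier below is an electronic energy in the gas phase; no lower barrier is named where the two lie within 1.0 kcal/mol; both levels are asked on one set of geometries, optimised at B3LYP-D3(BJ)/def2-SVP.

The trifluoromethyl member comes to a barrier of 10.8 kcal/mol at B3LYP-D3(BJ)/def2-SVP, the formyl member to one of 7.9 kcal/mol; the gap is 2.9 kcal/mol, and the lower barrier is the formyl member's.

For the trifluoromethyl member the barrier at B3LYP-D3(BJ)/def2-TZVP is 21.8 kcal/mol, for the formyl member it is 17.8 kcal/mol, a gap of 4.0 kcal/mol with the formyl member as the lower.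

Between B3LYP-D3(BJ)/def2-SVP and B3LYP-D3(BJ)/def2-TZVP the two barriers move by +11.0 kcal/mol (the trifluoromethyl member) and +9.9 kcal/mol (the formyl member); the gap, the formyl member's barrier less the trifluoromethyl member's, goes from -2.9 kcal/mol to -4.0 kcal/mol: a move of 1.1 kcal/mol.

With 436 pairs of 356 reactions of this class counted, the same change of level moves a barrier by 9.1 kcal/mol in the median and a pair's gap by 0.9 kcal/mol, sizes without sign; eight of ten gaps move by 1.5 kcal/mol or less; where the gap is called at B3LYP-D3(BJ)/def2-SVP, in 297 pairs, the order holds at B3LYP-D3(BJ)/def2-TZVP in 243, turns in none and is too close to call in 54; this pair is one of those counted.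

As for a further pair of this class, the gap at B3LYP-D3(BJ)/def2-SVP stands for the gap at B3LYP-D3(BJ)/def2-TZVP, give or take 1.5 kcal/mol in eight cases of ten; against a gap's 0.9 kcal/mol, a barrier's own median move is 9.1 kcal/mol: twice as much or more; the 1.5 kcal/mol comes from the spread of the gaps' moves and holds nothing of the error of either level.

With 1.1 kcal/mol, the move of this pair's gap lies within the 1.5 kcal/mol that eight of ten keep; the pair's order holds: the formyl member has the lower barrier at B3LYP-D3(BJ)/def2-SVP and at B3LYP-D3(BJ)/def2-TZVP.

How often such an estimate holds was counted on some computed cases of the class; for further cases it may hold less often.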